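Start from what is drawn: `COC(=O)[C:5]1=[C:6](Cl)[C:8](=O)[C:3](=[O:2])[O:1]1>>COC(=O)[C:5]([C:6](Cl)=[C:8]=O)=[O:1].[C-:3]#[O+:2]`. The ring of the reactant has five atoms, O1, C3, C8, C6 and C5. C3 carries the oxygen O2 and stands between O1 and C8. C8 is a ketone carbon, C6 bears the chlorine, and C5, the other ring neighbour of O1, bears the methyl ester group. As drawn, from left to right, this step is a loss of carbon monoxide from a furan-2,3-dione to an alpha-oxoketene.

What has to be known before anything is said about energy? Which bonds are lost, to begin with. Two break as drawn, O1-C3 and C3-C8, and both end on C3, the carbon that leaves with O2. What becomes of the atoms left behind? In the drawn product, O1 is a carbonyl oxygen on C5. C6-C5 drops to a single bond. C8-C6 rises to a double bond, and C8 is now the central carbon of the ketene. In the departing carbon monoxide, C3-O2 rises to a triple bond.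

Where were the structures found? The saddle point and the minima on both sides were optimised at B3LYP-D3(BJ)/def2-SVP. How high is the saddle point, then, and where do the two sides lie? What follows is electronic energy at B3LYP-D3(BJ)/def2-SVP in the gas phase wherever nothing else is named, with each barrier counted from the reactant at its lowest located minimum. The calculation gives a 30.5 kcal/mol barrier in electronic energy above the reactant at its lowest located minimum at B3LYP-D3(BJ)/def2-SVP in the gas phase. For the two sides it has an 18.8 kcal/mol reaction energy in electronic energy between the separate, relaxed molecules of the two sides at B3LYP-D3(BJ)/def2-SVP in the gas phase.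

A sceptic asks next what these numbers owe to the level. Two further levels are single points on the structures already found. Take M06-2X/def2-TZVP. Its barrier comes out as a 31.1 kcal/mol barrier in electronic energy above the reactant at its lowest located minimum at M06-2X/def2-TZVP//B3LYP-D3(BJ)/def2-SVP in the gas phase. The two sides are then separated by a 12.6 kcal/mol reaction energy in electronic energy between the separate, relaxed molecules of the two sides at M06-2X/def2-TZVP//B3LYP-D3(BJ)/def2-SVP in the gas phase. How large is the shift in the barrier? Set against B3LYP-D3(BJ)/def2-SVP, M06-2X/def2-TZVP//B3LYP-D3(BJ)/def2-SVP moves the barrier, counted from the reactant at its lowest located minimum, by 0.7 kcal/mol, which counts as about the same, both in electronic energy in the gas phase.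

Now ωB97X-D/6-311+G(d,p). Here the step has a 30.5 kcal/mol barrier in electronic energy above the reactant at its lowest located minimum at ωB97X-D/6-311+G(d,p)//B3LYP-D3(BJ)/def2-SVP in the gas phase. For the two sides there is a 13.6 kcal/mol reaction energy in electronic energy between the separate, relaxed molecules of the two sides at ωB97X-D/6-311+G(d,p)//B3LYP-D3(BJ)/def2-SVP in the gas phase. And the shift in the barrier? Set against B3LYP-D3(BJ)/def2-SVP, ωB97X-D/6-311+G(d,p)//B3LYP-D3(BJ)/def2-SVP moves the barrier, counted from the reactant at its lowest located minimum, by 0.1 kcal/mol, which counts as about the same, both in electronic energy in the gas phase.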